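`CC(=O)[N-:9][N+:1](C)=[CH2:4].CS[C:3]#[CH:5]`

Student: How high is the barrier of this cycloaddition, and how does the number depend on the level it is quoted at?

Tutor: Start with the bonds. C4-C3 forms and N9-C5 forms; these are the two new bonds. Look at the partners. In `CC(=O)[N-:9][N+:1](C)=[CH2:4]` the methylene carbon C4 is double-bonded to the positively charged N1, and N1 is joined to the negatively charged N9, which carries the acetyl group. In `CS[C:3]#[CH:5]` the carbon C3 bears the methylthio group and is triple-bonded to the terminal carbon C5. C4 joins C3 and N9 joins C5, so a ring closes through C3, C5, N9, N1 and C4. The product `CS[C:3]1=[CH:5][N:9](C(C)=O)[N:1](C)[CH2:4]1` is a five-membered ring as drawn. In it C4-N1 drops to a single bond, and the triple bond between the two alkyne carbons has become a double bond. Both formal charges of the starting dipole are gone in the drawn product.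

Now your question. What does it cost to reach the saddle point, and what comes back once the ring is closed? A word on conventions before any energy: the level is B3LYP-D3(BJ)/def2-SVP in the gas phase and the energies are given in electronic energy, unless something else is named; a barrier is counted from the separated molecules. The saddle point and the minima on both sides were optimised at that level, and every other level named below is a single point on those same structures.

For the climb itself, the geometry's own level yields a 4.9 kcal/mol barrier in electronic energy above the separated molecules at B3LYP-D3(BJ)/def2-SVP in the gas phase. For the whole step it has a -66.3 kcal/mol reaction energy in electronic energy between the separate, relaxed molecules of the two sides at B3LYP-D3(BJ)/def2-SVP in the gas phase.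

What happens when the basis set is exchanged and everything else in the name stays? As for the barrier, set against B3LYP-D3(BJ)/def2-SVP, B3LYP-D3(BJ)/def2-TZVP//B3LYP-D3(BJ)/def2-SVP raises the barrier, counted from the separated molecules, by 3.1 kcal/mol, both in electronic energy in the gas phase. The reaction energy there is a -58.0 kcal/mol reaction energy in electronic energy between the separate, relaxed molecules of the two sides at B3LYP-D3(BJ)/def2-TZVP//B3LYP-D3(BJ)/def2-SVP in the gas phase.

Next, a different name in front and the original basis set behind it: the ring closure comes out with a -75.7 kcal/mol reaction energy in electronic energy between the separate, relaxed molecules of the two sides at PBE0-D3(BJ)/def2-SVP//B3LYP-D3(BJ)/def2-SVP in the gas phase.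

Then the level whose name differs in both parts. Here set against B3LYP-D3(BJ)/def2-SVP, ωB97M-V/def2-TZVP//B3LYP-D3(BJ)/def2-SVP raises the barrier, counted from the separated molecules, by 4.8 kcal/mol, both in electronic energy in the gas phase. Its value for the step as a whole is a -64.6 kcal/mol reaction energy in electronic energy between the separate, relaxed molecules of the two sides at ωB97M-V/def2-TZVP//B3LYP-D3(BJ)/def2-SVP in the gas phase.

So which number do you quote as the barrier? Always one with its level attached, and side by side they look like this: on the geometries optimised at B3LYP-D3(BJ)/def2-SVP, the saddle point's and those of the minima on both sides, the barrier in electronic energy above the separated molecules in the gas phase comes to 4.9 kcal/mol at B3LYP-D3(BJ)/def2-SVP, 8.0 kcal/mol at B3LYP-D3(BJ)/def2-TZVP, 3.8 kcal/mol at PBE0-D3(BJ)/def2-SVP and 9.7 kcal/mol at ωB97M-V/def2-TZVP.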